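What sits on the reacting atoms, as drawn? Take the 4-nitrophenyl member, `C/[N:7]=[CH:2]/[CH:3]=[C:1](/c1ccc([N+](=O)[O-])cc1)[O:6][C:5](C)=O`. N7 is an imine nitrogen: it carries a methyl group and is doubly bonded to C2. C2 is joined to C3, C3 is doubly bonded to C1, and C1 holds the aryl ring and O6 side by side. O6 in turn carries the acetyl group, whose carbonyl carbon is C5. At the start C5 sits on oxygen, and the chain of C1, C3 and C2 lies between that oxygen and N7.

What has to change? The product, `C[N:7](/[CH:2]=[CH:3]\[C:1](c1ccc([N+](=O)[O-])cc1)=[O:6])[C:5](C)=O`, has the acetyl group on N7 and a ketone at C1. N7-C5 forms and O6-C5 breaks, with C5 as the atom handed over. The chain answers with its own changes: C2-C3 rises to a double bond, C1-O6 gains double-bond character, and N7-C2 and C3-C1 each drop to a single bond. All nine members share this change. Their drawings differ at one place, the group on C1.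

Where exactly does that difference sit? In every member the ring stands on C1, and its substituents stand on the ring. None of them touches N7, C5 or O6 directly. By place the members fall into three groups. The 4-nitrophenyl, 4-chlorophenyl, 4-bromophenyl and 4-fluorophenyl members each have one group on the ring position opposite the carbon bonded to C1. The 3-chlorophenyl, 3,5-difluorophenyl, 3-cyanophenyl and 3-nitrophenyl members have their groups on the positions one step to the side of that opposite position. The pentafluorophenyl member, `C/[N:7]=[CH:2]/[CH:3]=[C:1](\[O:6][C:5](C)=O)c1c(F)c(F)c(F)c(F)c1F`, has fluorine on all five free ring positions, including the two right next to the carbon bonded to C1. By kind of group the cut runs differently: six rings carry halogen alone, two carry a nitro group and one carries a cyano group.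

What would a change on the ring do to the barrier? The forecaster reasoned that the ring could do little to N7 because the attacking lone pair would stand apart from the conjugated system. It reasoned that O6 would take up negative charge as C5 left. It also reasoned, mistakenly, that this charge would spread over C1 and C3 and into the ring; resonance carries such a charge to C3, but not onto C1, the middle atom of the enolate unit, or into the ring there. The forecaster argued that a ring pulling electron density away would steady that charge and lower the barrier, and that a ring pushing density back would raise it. The forecaster judged that the pentafluorophenyl ring would pull hardest through its five fluorines and would give the lowest barrier. The 4-nitrophenyl ring should come next, and the 3-nitrophenyl ring should stand close behind it. The 3-cyanophenyl ring should follow, then the 3,5-difluorophenyl ring, whose two fluorines were expected to add up their pull. Among the single halogens the forecaster expected that the 3-chlorophenyl ring would pull most cleanly. The 4-bromophenyl ring and then the 4-chlorophenyl ring should pull less because their lone pairs would donate back. The forecaster expected that the 4-fluorophenyl member would have the highest barrier because fluorine at that position would be the strongest back-donor.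

What has to be known now is the height of each barrier. Barriers are counted from the reactant at its lowest located minimum; unless something else is named they are given in electronic energy, in the gas phase, at ωB97M-V/def2-TZVP//B3LYP-D3(BJ)/def2-SVP. The blind forecast that the barriers would rise in the order the pentafluorophenyl member, the 4-nitrophenyl member, the 3-nitrophenyl member, the 3-cyanophenyl member, the 3,5-difluorophenyl member, the 3-chlorophenyl member, the 4-bromophenyl member, the 4-chlorophenyl member and the 4-fluorophenyl member does not hold: in rising order of the barrier in electronic energy above the reactant at its lowest located minimum at ωB97M-V/def2-TZVP//B3LYP-D3(BJ)/def2-SVP in the gas phase: the 4-fluorophenyl member, 10.1 kcal/mol, and the 4-bromophenyl member, 10.3 kcal/mol, and the 4-chlorophenyl member, 10.3 kcal/mol, and the 3-cyanophenyl member, 10.5 kcal/mol, and the 3-chlorophenyl member, 10.6 kcal/mol, and the 3-nitrophenyl member, 10.6 kcal/mol, and the 4-nitrophenyl member, 10.6 kcal/mol, and the 3,5-difluorophenyl member, 10.7 kcal/mol, about the same; the pentafluorophenyl member, 13.2 kcal/mol.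

How wide is the spread? The nine barriers cover a range of 3.1 kcal/mol between the lowest and the highest value of the barrier in electronic energy above the reactant at its lowest located minimum at ωB97M-V/def2-TZVP//B3LYP-D3(BJ)/def2-SVP in the gas phase in the series.

Does the reaction energy go along with the barrier here? In rising order of the reaction energy in electronic energy between the separate, relaxed molecules of the two sides at ωB97M-V/def2-TZVP//B3LYP-D3(BJ)/def2-SVP in the gas phase: the 4-fluorophenyl member, -10.2 kcal/mol, and the 4-bromophenyl member, -9.8 kcal/mol, and the 4-chlorophenyl member, -9.8 kcal/mol, and the 3-nitrophenyl member, -9.7 kcal/mol, and the 3-chlorophenyl member, -9.5 kcal/mol, and the 3-cyanophenyl member, -9.5 kcal/mol, and the 4-nitrophenyl member, -9.5 kcal/mol, and the 3,5-difluorophenyl member, -9.4 kcal/mol, about the same; the pentafluorophenyl member, -7.6 kcal/mol.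

Energies leave the structure of the saddle point open, and that needs its own terms. By bond order is meant the Wiberg bond order in the IAO basis, by charge the IAO charge, at B3LYP-D3(BJ)/def2-SVP. Where on the path does the saddle point stand? The transition state is early in all nine members.

How far have N7-C5 and O6-C5 come there, taken as a pair? Three rings serve as samples: one with a nitro group, one with a single fluorine, one with five. The two forming and breaking bonds have made 36% of their change in bond order on average at the transition state of the 4-nitrophenyl member. Then comes the ring with one fluorine: the two forming and breaking bonds have made 34% of their change in bond order on average at the transition state of the 4-fluorophenyl member. And for the third sample, the two forming and breaking bonds have made 37% of their change in bond order on average at the transition state of the pentafluorophenyl member.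

An average can hide an uneven pair, which raises the next question: how evenly do the two bonds change? The calculation assigns a synchronicity of 0.85 at the transition state of the 4-nitrophenyl member, a synchronicity of 0.86 at the transition state of the 3,5-difluorophenyl member and a synchronicity of 0.88 at the transition state of the pentafluorophenyl member.

One question remains: how is charge shared among the three atoms at the centre of the transfer? The ring with one fluorine has N7 with a charge of -0.19 e at the transition state of the 4-fluorophenyl member, O6 with a charge of -0.37 e and C5 with a charge of 0.51 e. Beside these stand N7 with a charge of -0.18 e at the transition state of the pentafluorophenyl member, O6 with a charge of -0.36 e and C5 with a charge of 0.51 e.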